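`[H]/N=[CH:14]/[C:3](N)=[C:5](C)C>>C[CH:5](C)[C:3](N)=[C:14]=N` is the first reaction and `N[c:2]1[n:7][n:1][cH:9][n:10][cH:4]1>>N[C@:2]12[N:1]3[N:7]1[C@H:4]2[N:10]=[CH:9]3` is the second reaction. Between the shift of a hydrogen from carbon to carbon in an open-chain amino imine and the double ring closure of an aminotriazine, how close do the two barriers lie in electronic energy, and which is the higher in free energy?

The first reaction starts from `[H]/N=[CH:14]/[C:3](N)=[C:5](C)C`, an open chain of four atoms in a row: an imine nitrogen, C14, C3 and C5. The imine nitrogen bears one hydrogen and is joined to C14 by a double bond. C14 bears H14 and is joined to C3 by a single bond. C3 bears an amino group and is joined to C5 by a double bond, and C5 bears two methyl groups. The chain is a conjugated azadiene with an amino group on an inner carbon. C14-H14 breaks and C5-H14 forms. H14 leaves the imine carbon and ends on the carbon that bears the two methyl groups. C3-C5 drops to a single bond and C3-C14 rises to a double bond. The product `C[CH:5](C)[C:3](N)=[C:14]=N` has an isopropyl group on C3, made of C5, H14 and the two methyl groups, and a cumulated unit in which C14 holds one double bond to C3 and one to nitrogen. C14 bears no hydrogen at the end, while the amino group on C3 and the hydrogen on the imine nitrogen stand on both sides of the arrow. The atom that H14 leaves and the atom that it reaches are both neighbours of C3. At the transition state the reacting atoms C14, C3, C5 and H14 form a ring of four atoms.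

The second reaction starts from `N[c:2]1[n:7][n:1][cH:9][n:10][cH:4]1`, a six-membered ring of three carbons and three nitrogens. The ring runs C2, N7, N1, C9, N10, C4 and back to C2. N7 and N1 are neighbours, and N10 stands between the carbons C9 and C4. C2 bears an amino group; C9 and C4 bear one hydrogen each. C2-N1 forms and C4-N7 forms. Each new bond spans the ring across one atom: N7 lies between C2 and N1, and C2 lies between C4 and N7. Each new bond closes a three-membered ring: C2, N7 and N1 make one, C2, C4 and N7 the other, and the two share the edge from C2 to N7. C2, N1, C9, N10 and C4 make up a five-membered ring. The product `N[C@:2]12[N:1]3[N:7]1[C@H:4]2[N:10]=[CH:9]3` is tricyclic; C2 in it has four single bonds, to the amino nitrogen, N1, N7 and C4, and one double bond is left in the drawing, between N10 and C9. C2 and C4 are drawn as stereocentres in the product. No bond of the ring breaks, and every hydrogen stays on the atom that bore it.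

Read off the drawings, the two reactions are alike in several points. Each molecule is built of carbon, nitrogen and hydrogen alone, each bears a primary amino group on one of the reacting carbons, and the amino group comes through untouched. They part in much else. The chain stays a chain, whereas the one ring turns into three. The chain has one bond that forms and one that breaks; the triazine has two that form and none that breaks. The chain carries ten bonds to hydrogen: one on the imine nitrogen, one on the imine carbon, two in the amino group and six in the methyl groups. The triazine carries four: two in the amino group and one on each of two ring carbons. On the point of the migrating atom, in the first reaction a hydrogen is among the atoms whose bonds form or break, in the second reaction none is; both start from one molecule and end as one.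

The level is ωB97M-V/def2-TZVP on geometries from B3LYP-D3(BJ)/def2-SVP in the gas phase throughout; each barrier is counted from the minimum at the reactant end of the path. Zero-point and thermal terms come from a frequency calculation at B3LYP-D3(BJ)/def2-SVP, at 298.15 K. For the first reaction, in kcal/mol: 74.7 in electronic energy, 70.2 with zero-point energy, 70.2 as an enthalpy, 70.3 as a free energy (harmonic, 1 atm), 70.2 as a free energy (low modes after Grimme, 1 M). For the second reaction, in kcal/mol: 74.6 in electronic energy, 72.4 with zero-point energy, 72.4 as an enthalpy, 72.2 as a free energy (harmonic, 1 atm), 72.3 as a free energy (low modes after Grimme, 1 M). Moving the standard state from 1 atm to 1 M leaves both free-energy barriers as they are: in each reaction one species goes in and one saddle point comes out. The low modes' treatment after Grimme moves the first reaction's barrier by -0.1 and the second's by +0.1 kcal/mol in the last step, apart from the standard state.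

For the hydrogen shift and the ring closure side by side, in electronic energy the two barriers lie within 1.0 kcal/mol of each other; in free energy (low modes after Grimme, 1 M) the second reaction's is the higher by 2.1 kcal/mol. Among hydrogen shifts of its own kind, the first reaction's zero-point step, -4.5 kcal/mol, lies between the first and the last tenth of the 830 reactions from one molecule, where a hydrogen goes from carbon to carbon: median -3.7, first and last tenth -5.2 and -2.7 kcal/mol. Set against rearrangements that leave every hydrogen in place, -2.2 kcal/mol is the second reaction's zero-point step; the 5,257 reactions from one molecule with no hydrogen among the atoms whose bonds form or break have a median of -1.9, with the first tenth at -3.3 and the last at -0.8 kcal/mol: it lies between the two tenths. With one hydrogen on the move in the chain and all four at rest on the triazine, adding zero-point energy moves the first reaction's barrier by -4.5 and the second reaction's by -2.2 kcal/mol: the first reaction's step is the lower by 2.3 kcal/mol. Ten bonds to hydrogen were counted in the chain and four in the triazine; the first reaction has ten modes above 2,500 cm-1 in the reactant and nine at the saddle point; the second has four and four; in both the first count equals the number of bonds to hydrogen atoms. Sorted into stretches of bonds to hydrogen and everything else, of the two zero-point steps the modes above 2,500 cm-1 give -4.3 in the first reaction and 0.0 kcal/mol in the second, 4.3 kcal/mol apart, the lower in the first reaction; all other modes together give -0.2 in the first and -2.2 kcal/mol in the second. Across pairs of a hydrogen shift and a rearrangement of the heavy atoms alone, the zero-point step is the lower where a hydrogen is among the atoms whose bonds form or break, as in 79 of 100 pairs of this kind. In the first reaction the bond to hydrogen that is being broken has lost its stiff stretch at the saddle point: that motion has become the way over the barrier; half a quantum of a stretch near 3,000 cm-1, some 4 kcal/mol, is no longer there to be paid.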